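Good morning, class, and we start with the bonds that have to be made and broken in this reaction: `C/[N:3]=[C:1](\C1CCC1)[N:8]=[N+:7]=[N-:2]>>C[n:3]1[c:1](C2CCC2)[n:8][n:7][n:2]1`. N3-N2 is the new bond, the one bond drawn as forming. Nothing is drawn as breaking.

Now read the left side with me. The reactant carries a cyclobutyl group, a four-membered carbon ring. That group stands on C1. C1 also has a double bond to N3, and N3 carries the methyl group. The single bond from C1 goes to N8, the start of a chain of three nitrogens: N8, N7, N2. You will find the formal plus charge on N7 and the formal minus charge on N2.

Now the right side. The product holds a five-membered ring of one carbon and four nitrogens. Walk round it and you pass N3, C1, N8, N7 and N2. N2 and N3 are the atoms that join, so the ring closes there, and the methyl group and the cyclobutyl group stay where they were.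

As drawn, from left to right, this step is an azide-tetrazole ring closure.

The bond orders are of Wiberg's kind, in the IAO basis. The calculation also counts three bonds that change order on the way, none of them forming or breaking: C1-N8, N3-C1 and N7-N2.

So what is open? Where along the path does the transition state lie? How high is it? How many stages are there? How far has N3-N2 come at each stop? And what does the reaction energy come to?

A word on the energies: unless something else is named, an energy here is an electronic energy at B3LYP-D3(BJ)/def2-SVP in the gas phase, and a barrier is counted from the minimum at the reactant end of the path.

Watch N3-N2 as we walk the path from the reactant end. At 25% of the stretch of the path in which the bonds change the electronic energy at B3LYP-D3(BJ)/def2-SVP in the gas phase is 12.9 kcal/mol above the minimum at the reactant end of the path, with N3-N2 at 2.27 Å (bond order 0.25).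

Where, then, is the top? The transition state comes at 33% of the stretch of the path in which the bonds change. Judged by how far the bond changes have come, the transition state is early.

How high is it? The climb to that saddle point comes out as a barrier of 13.2 kcal/mol in electronic energy above the minimum at the reactant end of the path at B3LYP-D3(BJ)/def2-SVP in the gas phase. Beside it the calculation places a barrier of 13.7 kcal/mol in electronic energy above the minimum at the reactant end of the path at ωB97M-V/def2-TZVP//B3LYP-D3(BJ)/def2-SVP in the gas phase.

How many stages does the path have? The path has a single stage.

Now go past the top and keep your eye on the new bond. At what place on the stretch has N3-N2 come midway? N3-N2 is half changed at 58% of the stretch of the path in which the bonds change.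

Stop once more on the far side of the saddle, and read the same distance and the same bond order again. At 51% of the stretch of the path in which the bonds change the electronic energy at B3LYP-D3(BJ)/def2-SVP in the gas phase is 11.4 kcal/mol above the minimum at the reactant end of the path, with N3-N2 at 1.97 Å (bond order 0.54).

The point at 51% of that stretch is not the path's end: its energy stands 28.6 kcal/mol above the minimum at the product end of the path. The step has a reaction energy in electronic energy between the minima at the two ends of the path at B3LYP-D3(BJ)/def2-SVP in the gas phase that comes to -17.2 kcal/mol.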